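In `[CH2:6]=[S+:7][O-:3].O=[N+]([O-])c1ccc([C:8]#[CH:4])cc1>>O=[N+]([O-])c1ccc([C:8]2=[CH:4][CH2:6][S:7][O:3]2)cc1`, the groups at the reacting atoms can be read straight off the drawing. As drawn, from left to right, this step is a 1,3-dipolar cycloaddition of a sulfine (a thiocarbonyl oxide) to an alkyne.

On the left, the sulfine is a very small molecule. Its methylene end, C6, carries two hydrogens and has a double bond to S7. S7 bears a positive formal charge, and O3, attached to S7, bears a negative formal charge and has no other neighbour. The alkyne partner has two quite different ends. C4 carries one hydrogen, while C8 carries a benzene ring with a nitro group in the para position.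

On the right stands a single molecule with a ring of five atoms, running C8, C4, C6, S7, O3 and back to C8. The new bonds are C6-C4, from the methylene carbon to the hydrogen-bearing alkyne carbon, and O3-C8, from the oxygen to the aryl-bearing alkyne carbon. No pair of atoms bonded on the left is parted on the right. C6-S7 drops to a single bond. C4-C8, a triple bond on the left, is a double bond in the ring, and the nitrophenyl group now stands on a ring carbon that is also bonded to oxygen. The formal charges on S7 and O3 are gone.

By reaction energy is meant the difference between the separate, relaxed molecules of the two sides; only the level of the energy changes: the geometries are those of B3LYP-D3(BJ)/def2-SVP; all energies are electronic energies in the gas phase. From B3LYP-D3(BJ)/def2-SVP to B3LYP-D3(BJ)/def2-TZVP this step's reaction energy goes from -66.7 kcal/mol to -47.6 kcal/mol; the shift is +19.1 kcal/mol. Over 679 counted steps of this class, the same change of level shifts the reaction energy by +19.0 kcal/mol in the median, by +17.7 kcal/mol to +20.7 kcal/mol in eight of ten; this step is among those counted and lies inside that span. With a further step of this class in hand, the reaction energy at B3LYP-D3(BJ)/def2-TZVP is estimated as the one at B3LYP-D3(BJ)/def2-SVP plus 19.0 kcal/mol, give or take 1.7 kcal/mol, as far as that span reaches from the median; the margin is on the shift between the two levels alone, not on how accurate either level is. For this step the rule yields -66.7 kcal/mol plus 19.0 kcal/mol, that is -47.7 kcal/mol, against -47.6 kcal/mol at B3LYP-D3(BJ)/def2-TZVP; the difference, 0.1 kcal/mol, is inside the margin.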